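`C[C@H:2]1[CH2:9][CH:3]=[N:7]1>>C/[CH:2]=[N:7]/[CH:3]=[CH2:9]`

`Fc1ccc([C@@H:2]2[CH2:9][CH:3]=[N:7]2)cc1>>Fc1ccc(/[CH:2]=[N:7]/[CH:3]=[CH2:9])cc1`

Read from left to right, both reactions drawn here are of one class: each is a four-electron ring opening of a 1-azetine.

The single change between the two structures lies on C2: the methyl member carries a methyl group there, and the 4-fluorophenyl member carries a 4-fluorophenyl group, a benzene ring joined to C2 through one ring carbon and bearing fluorine at the ring position opposite that carbon. Everything else in the two reactants is alike. Each reactant is a four-membered ring of C2, C9, C3 and N7, with three carbons and one nitrogen. C2 holds one hydrogen and the varied group and is bonded to C9 and N7; C9 is a methylene carbon between C2 and C3; C3 holds one hydrogen and is double-bonded to N7. In both members the ring opens as C9-C2 breaks. No new bond joins atoms that were apart in the ring. C3-N7 drops to a single bond, N7-C2 rises to a double bond, and C9-C3 rises to a double bond. The varied group sits directly on an atom that loses a bond, at one end of the breaking bond. Each product is an open chain in which N7 stands between C2 and C3, with C9 as a methylene end and the varied group still on C2.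

The barriers are told in electronic energy, all of them at B3LYP-D3(BJ)/def2-SVP; a barrier means, for both members, the height above the reactant at its lowest located minimum; no structure is optimised anew in the solvent model: the geometries are the gas-phase ones; which barrier is the lower is said only for gaps over 1.0 kcal/mol.

For the methyl member the barrier in the gas phase is 31.3 kcal/mol, for the 4-fluorophenyl member it is 25.5 kcal/mol; between the two lies a gap of 5.8 kcal/mol, the 4-fluorophenyl member being the lower.

The methyl member comes to a barrier of 31.5 kcal/mol in a conductor-like polarizable continuum model of acetonitrile, the 4-fluorophenyl member to one of 25.9 kcal/mol; between the two lies a gap of 5.6 kcal/mol, the 4-fluorophenyl member being the lower.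

The change from the gas phase to the conductor-like model of acetonitrile moves the methyl member's barrier by +0.2 kcal/mol and the 4-fluorophenyl member's by +0.4 kcal/mol; taken as the 4-fluorophenyl member's barrier less the methyl member's, the gap is -5.8 kcal/mol in the gas phase and -5.6 kcal/mol in the conductor-like model of acetonitrile, a move of 0.2 kcal/mol.

Taking the counted pairs of the class together, 399 pairs of 336 reactions, the same change of medium moves a barrier by 0.4 kcal/mol in the median and a pair's gap by 0.4 kcal/mol, sizes without sign; eight of ten gaps move by 0.9 kcal/mol or less; the order that is called in the gas phase, in 266 pairs, stands in the conductor-like model of acetonitrile in 248, is turned round in none and is too close to call in 18; this pair is among those counted.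

Where a further pair of the class comes in, the gap in the gas phase stands for the gap in the conductor-like model of acetonitrile, give or take 0.9 kcal/mol in eight cases of ten; against a gap's 0.4 kcal/mol, a barrier's own median move is 0.4 kcal/mol: no more; how true the continuum model is lies outside these numbers.

Here the gap moves by 0.2 kcal/mol and so lies within the 0.9 kcal/mol that eight of ten keep; and the order stands: the lower barrier is the 4-fluorophenyl member's in the gas phase and in the conductor-like model of acetonitrile.

How often such an estimate holds was counted on some computed cases of the class; for further cases it may hold less often.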